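Notes on this step. The forecaster saw the structures, the bonds that change, the level, the medium and what was asked, and it saw no number from the calculation. The step as drawn: `C[C:5](=O)[O:2]/[CH:1]=[CH:6]\[CH:3]=[N:9]\c1ccc(C#N)cc1>>C[C:5](=O)[N:9](c1ccc(C#N)cc1)/[CH:3]=[CH:6]\[CH:1]=[O:2]`. The step drawn here, read from left to right, is a 1,5-shift of an acyl group from oxygen to nitrogen.

Reading the left side: C5 is the acetyl carbon and sits on O2. O2 sits on C1, C1 is double-bonded to C6, C6 is joined to C3, and C3 is double-bonded to N9. N9 carries a benzene ring with a cyano group para to it. On the right side C5 sits on N9, so N9 is now an amide nitrogen, C1 with O2 is an aldehyde, and the carbon-carbon double bond lies between C3 and C6. N9-C5 forms and O2-C5 breaks, both at the one carbon C5.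

The forecaster pictured the nitrogen lone pair attacking C5 while the bond to O2 stretched. C5 would pyramidalise toward a tetrahedral shape, and both partners would stay attached at stretched distances. The para cyano group should pull electron density from the nitrogen and weaken its attack, which should raise the barrier. The forecaster thought the chain would have to bend out of its preferred geometry, and that this would add to the cost. The forecaster concluded that the barrier would stand above that of a simple nucleophilic addition. For the lengths, the forecaster expected N9-C5 and O2-C5 to be stretched partial bonds at C5. The forecaster reasoned that the oxygen bond would be the stronger starting bond, so O2-C5 should be the slightly shorter of the two. The forecaster judged that both bonds would be about equally advanced, and it called the transition state central.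

Now the calculation, starting with the bond that breaks. The optimised structures begin with an O2-C5 distance of 1.39 Å at the reactant end of the path. Next comes an O2-C5 distance of 1.63 Å at the transition state. The forecast of 1.78 Å for O2-C5 came out 0.15 Å too long, which counts as a hit.

On to the bond to nitrogen, whose target is an N9-C5 distance of 1.45 Å at the product end of the path. The structure in between has an N9-C5 distance of 1.84 Å at the transition state. The forecast of 1.82 Å for N9-C5 came out 0.02 Å too short, which counts as a hit.

Now the electronic picture of the saddle point, where bond orders are Wiberg bond orders in the IAO basis and charges are IAO charges, at B3LYP-D3(BJ)/def2-SVP. Charges go in pairs, each atom at the start beside the same atom at the saddle point. The attacking atom has a charge of -0.27 e on N9 at the reactant end of the path against a charge of -0.19 e on N9 at the transition state. The acetyl carbon has a charge of 0.54 e on C5 at the reactant end of the path against a charge of 0.51 e on C5 at the transition state. The oxygen has a charge of -0.32 e on O2 at the reactant end of the path against a charge of -0.35 e on O2 at the transition state.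

The chain carries a C3-C6 bond order of 1.29 and a C1-O2 bond order of 1.33. Beside them stand an N9-C3 bond order of 1.55 and a C6-C1 bond order of 1.48. The two bonds at the acetyl carbon show an N9-C5 bond order of 0.47 and an O2-C5 bond order of 0.59. How far have they come? N9-C5 stands at 48% of its change in bond order, and O2-C5 stands at 39% of its change in bond order. On average the two forming and breaking bonds stand at 43% of their change in bond order. The blind forecast that the transition state would be central holds: the transition state is central.

That leaves the energies, and for these barriers are counted from the minimum at the reactant end of the path; unless something else is named they are given in free energy (harmonic, 1 M), in the gas phase, at ωB97M-V/def2-TZVP//B3LYP-D3(BJ)/def2-SVP. Between the two ends the calculation has a reaction energy of -1.6 kcal/mol in free energy (harmonic, 1 M) between the minima at the two ends of the path at ωB97M-V/def2-TZVP//B3LYP-D3(BJ)/def2-SVP in the gas phase. A check on the medium: going from the gas phase to the SMD (solvation model based on density) continuum model of acetonitrile at B3LYP-D3(BJ)/def2-SVP, in electronic energy, moves the barrier, counted from the reactant at its lowest located minimum, by 0.9 kcal/mol, which counts as about the same. Then the climb itself. On the geometries optimised at B3LYP-D3(BJ)/def2-SVP, the saddle point's and those of the minima on both sides, the barrier in free energy (harmonic, 1 M) above the minimum at the reactant end of the path in the gas phase comes to 11.2 kcal/mol at B3LYP-D3(BJ)/def2-SVP, 13.2 kcal/mol at B3LYP/6-31G(d), 11.6 kcal/mol at B3LYP-D3(BJ)/6-31G(d), 14.1 kcal/mol at ωB97X-D/def2-TZVP and 13.8 kcal/mol at ωB97M-V/def2-TZVP. The blind forecast of 27.0 kcal/mol for the barrier in free energy (harmonic, 1 M) above the minimum at the reactant end of the path at ωB97M-V/def2-TZVP//B3LYP-D3(BJ)/def2-SVP in the gas phase came out 13.2 kcal/mol too high.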